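The bonds to be made and broken are named by the atom labels of the drawn reaction, `C/[N:4]=[N+:1](\C)[N-:6]c1ccc(Br)cc1.Br[C:5]#[CH:3]>>C[N:4]1[N:1](C)[N:6](c2ccc(Br)cc2)[CH:3]=[C:5]1Br`. As drawn, from left to right, this step is a 1,3-dipolar cycloaddition of an azimine to an alkyne. The azimine on the left is an open chain of three nitrogen atoms, N4, N1 and N6. N4 is joined to N1 by a double bond and carries a methyl group. N1 bears the formal positive charge and a methyl group of its own. N6 bears the formal negative charge and a bromophenyl group, a benzene ring with a bromine atom para to the nitrogen. The alkyne is bromoethyne, a chain of two carbon atoms joined by a triple bond, with a bromine atom on C5 and a hydrogen atom on C3. Each end of the nitrogen chain meets one end of the alkyne. On the product side, N4-C5 is a new bond, linking the methyl-bearing nitrogen to the bromine-bearing carbon. N6-C3 is the other new bond, linking the aryl-bearing nitrogen to the hydrogen-bearing carbon. Between the two sides, no pair of bonded atoms comes apart. N4-N1 drops to a single bond, and C5-C3, triple in the alkyne, stands as a double bond in the product. The product is a ring of five atoms, N4, N1, N6, C3 and C5, drawn with no formal charge on any atom. The geometries come from B3LYP-D3(BJ)/def2-SVP and stay the same at both levels; each reaction energy is taken between the separate, relaxed molecules of the two sides; all energies are electronic energies in the gas phase. This step's reaction energy is -58.3 kcal/mol at M06-2X/def2-TZVP and -61.9 kcal/mol at ωB97M-V/def2-TZVP; that is a shift of -3.6 kcal/mol. Among the 413 steps counted for this class, the shift has its median at -2.8 kcal/mol; -3.7 kcal/mol to -1.8 kcal/mol holds eight of ten; this step is among those counted and lies inside that span. With a further step of this class in hand, the estimate of the reaction energy at ωB97M-V/def2-TZVP is the value at M06-2X/def2-TZVP less 2.8 kcal/mol, allowing 1.0 kcal/mol, as far as that span reaches from the median; what the margin covers is the shift's spread among the counted steps, not the error of either level. For this step the rule yields -58.3 kcal/mol less 2.8 kcal/mol, that is -61.1 kcal/mol; the calculation at ωB97M-V/def2-TZVP has -61.9 kcal/mol, a gap of 0.8 kcal/mol, inside the margin.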